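`C/[N:4]=[N+:2](\C)[N-:6]C(=O)C(F)(F)F.C=CC[CH:8]=[CH2:7]>>C=CC[C@H:8]1[N:4](C)[N:2](C)[N:6](C(=O)C(F)(F)F)[CH2:7]1`

`C/[N:4]=[N+:2](\C)[N-:6]C(=O)C(F)(F)F.C1CC1[CH:8]=[CH2:7]>>C[N:4]1[N:2](C)[N:6](C(=O)C(F)(F)F)[CH2:7][C@@H:8]1C1CC1`

As drawn, from left to right, either reaction is a 1,3-dipolar cycloaddition of an azimine to an alkene.

The single change between the two structures is the group on C8: the allyl member has an allyl group there, and the cyclopropyl member has a cyclopropyl ring. The dipole is the same in both, an open chain of three nitrogens. N4 carries a methyl group and is double-bonded to N2, which carries a second methyl group and the formal positive charge. N6 carries the formal negative charge and a trifluoroacetyl group. Each alkene partner has a terminal methylene end, C7, double-bonded to C8, a carbon with one hydrogen and the changed group.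

Two new bonds form in both members: N4-C8 forms, and N6-C7 forms. N4-N2 drops to a single bond, and C8-C7 drops to a single bond. No bond breaks outright. The changed group stands directly on C8, an atom that gains a bond, and C7 is its neighbour one atom away. The allyl group holds a carbon-carbon double bond of its own, which is untouched in the drawn product. The three-membered carbon ring of the cyclopropyl group is untouched as well.

Each product is a saturated ring of five atoms, N4, N2, N6, C7 and C8, with the formal charges gone. It has methyl groups on N4 and N2, the trifluoroacetyl group on N6, and the allyl or cyclopropyl group on C8.

The two barriers have the same kind of zero: the separated molecules; a gap is called only where it is larger than 1.0 kcal/mol; every barrier below is an electronic energy in the gas phase; each structure is the one optimised at B3LYP-D3(BJ)/def2-SVP, whatever the level of its energy.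

The allyl member's barrier stands at 2.6 kcal/mol and the cyclopropyl member's at 2.4 kcal/mol at B3LYP-D3(BJ)/def2-SVP; at 0.2 kcal/mol apart the two are too close to call.

For the allyl member the barrier at ωB97M-V/def2-TZVP is 11.2 kcal/mol, for the cyclopropyl member it is 10.1 kcal/mol; the cyclopropyl member's is the lower by 1.1 kcal/mol.

From B3LYP-D3(BJ)/def2-SVP to ωB97M-V/def2-TZVP the allyl member's barrier moves by +8.6 kcal/mol and the cyclopropyl member's by +7.7 kcal/mol; the cyclopropyl member's barrier less the allyl member's makes a gap of -0.2 kcal/mol before the change and of -1.1 kcal/mol after, a move of 0.9 kcal/mol.

Across 189 counted pairs of 162 reactions in this class, the sizes of the moves have these medians: 7.7 kcal/mol for a barrier, 0.8 kcal/mol for a gap; for eight of ten gaps the move is 1.4 kcal/mol or less; of the 117 pairs whose gap is called at B3LYP-D3(BJ)/def2-SVP, the order at ωB97M-V/def2-TZVP is the same in 91, the reverse in none and too close to call in 26; this pair is among those counted.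

For a further pair of this class, what the gap is at B3LYP-D3(BJ)/def2-SVP serves as the estimate at ωB97M-V/def2-TZVP, and eight of ten stay within 1.4 kcal/mol of that; a single barrier is another matter: its median move, 7.7 kcal/mol, is at least twice the gap's, 0.8 kcal/mol; none of these numbers says how accurate either level is.

With 0.9 kcal/mol, the move of this pair's gap lies within the allowance of 1.4 kcal/mol; and an order that cannot be called at B3LYP-D3(BJ)/def2-SVP is called at ωB97M-V/def2-TZVP: the lower barrier is the cyclopropyl member's.

How often such an estimate holds was counted on some computed cases of the class; for further cases it may hold less often.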